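`COC/[N:1]=[C:8](\C)[O:9][C:6](C)=O>>COC[N:1]([C:8](C)=[O:9])[C:6](C)=O`

`C[C:6](=O)[O:9]/[C:8](C)=[N:1]/c1cccc(C#N)c1>>C[C:6](=O)[N:1](c1cccc(C#N)c1)[C:8](C)=[O:9]`

As drawn, from left to right, either reaction is a Mumm rearrangement.

The single change between the two structures is the group on N1: methoxymethyl in the methoxymethyl member, 3-cyanophenyl in the 3-cyanophenyl member. In the methoxymethyl member, a methylene carbon joins N1 and bears a methoxy group. In the 3-cyanophenyl member, a carbon of a benzene ring joins N1, and the cyano group stands meta to that carbon. The rest of the two reactants is alike. Each is an isoimide: N1 is double-bonded to C8, C8 carries a methyl group and O9, and O9 carries an acetyl group through its carbonyl carbon, C6. In both reactions, N1-C6 forms and O9-C6 breaks, which transfers the acetyl group from oxygen to nitrogen. C8-O9 rises to a double bond, and C8-N1 drops to a single bond. The varied group sits directly on a reacting atom: N1 is the atom that gains the new bond to C6, and it keeps its group throughout. In the 3-cyanophenyl member, the cyano group lies further off, on the ring. Each product is an imide in which N1 carries two acetyl groups, one containing C8 and O9 and the other containing C6. The third substituent on N1 is methoxymethyl in the methoxymethyl member and 3-cyanophenyl in the 3-cyanophenyl member.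

For either member a barrier is the height above the reactant at its lowest located minimum; no lower barrier is named where the two lie within 1.0 kcal/mol; one set of geometries, from the gas phase, serves both media; the numbers compared are electronic energies at B3LYP-D3(BJ)/def2-SVP.

The methoxymethyl member's barrier stands at 16.4 kcal/mol and the 3-cyanophenyl member's at 17.8 kcal/mol in the gas phase: the two lie 1.4 kcal/mol apart, and the methoxymethyl member has the lower barrier.

The barriers in a conductor-like polarizable continuum model of acetonitrile are 16.1 kcal/mol for the methoxymethyl member and 17.1 kcal/mol for the 3-cyanophenyl member; the gap, 1.0 kcal/mol, is too close to call.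

The barriers move by -0.3 kcal/mol for the methoxymethyl member and by -0.7 kcal/mol for the 3-cyanophenyl member between the gas phase and the conductor-like model of acetonitrile; the 3-cyanophenyl member's barrier less the methoxymethyl member's makes a gap of +1.4 kcal/mol before the change and of +1.0 kcal/mol after, a move of 0.4 kcal/mol.

Taking the counted pairs of the class together, 141 pairs of 117 reactions, barriers move by 0.7 kcal/mol in the median, gaps by 0.5 kcal/mol, each taken without its sign; in eight of ten pairs the gap moves by 1.1 kcal/mol at most; where the gap is called in the gas phase, in 74 pairs, the order holds in the conductor-like model of acetonitrile in 55, turns in none and is too close to call in 19; this pair is among those counted.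

When a further pair of the class is taken up, the gap in the gas phase stands for the gap in the conductor-like model of acetonitrile, give or take 1.1 kcal/mol in eight cases of ten; against a gap's 0.5 kcal/mol, a barrier's own median move is 0.7 kcal/mol: more, but not twice as much; how true the continuum model is lies outside these numbers.

This pair's own move of the gap, 0.4 kcal/mol, lies within the 1.1 kcal/mol that covers eight cases of ten; the order of the two is called in the gas phase and too close to call in the conductor-like model of acetonitrile.

How often such an estimate holds was counted on some computed cases of the class; for further cases it may hold less often.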